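`C[C:9](C)=[CH:8]/[C:6](C)=[CH:7]/C`

The bonds at stake are C9-C7, C6-C7, C6-C8 and C9-C8, in the reaction `C[C:9](C)=[CH:8]/[C:6](C)=[CH:7]/C>>C[C:9]1(C)[CH:8]=[C:6](C)[CH:7]1C`. Sorted by what happens to the bonds, this step stands with steps that start from one molecule, from a public data set, recomputed alike, in which likewise a carbon-carbon bond forms, a carbon-carbon single bond becomes a double bond and two carbon-carbon double bonds become single bonds. The sorting looks at the changing bonds and at which of them share an atom, at nothing beyond in the molecule; the members hold up to 10 non-hydrogen atoms. The reactant is an open-chain conjugated diene of eight carbons. At one end of the diene stands C9, which carries two methyl groups and is doubly bonded to C8. C8 bears one hydrogen and is singly bonded to C6. C6 carries one methyl group and is doubly bonded to C7, the other end of the diene, which bears one hydrogen and one methyl group. Across that double bond the methyl group on C7 stands trans to C8, as drawn. The two ends of the diene are the atoms that become bonded: C9-C7 forms. In the same step C9-C8 drops to a single bond, C6-C7 drops to a single bond, and C6-C8 rises to a double bond. What is new in the product is a cyclobutene ring of four carbons, closed by C9-C7, with its one double bond between C6 and C8: C9 is now a saturated ring carbon with two methyl groups, C7 a saturated ring carbon with a hydrogen and a methyl group, and C8 and C6 the alkene carbons, with a hydrogen and a methyl group respectively. On geometries from B3LYP-D3(BJ)/def2-SVP throughout: electronic energies in the gas phase, with barriers from the minimum at the reactant end of the path. The barrier of this step: 44.0 kcal/mol at B3LYP/def2-SVP; 42.7 kcal/mol at B3LYP-D3(BJ)/def2-SVP; the move, -1.3 kcal/mol. Of its class 388 steps are computed alike: for them that move has a median of -0.5 kcal/mol, and eight of ten lie between -1.2 kcal/mol and +0.1 kcal/mol: this step lies under the lower end of that span. In the median the class hardly moves, by -0.5 kcal/mol: what matters is the allowance; for a next step computed alike expect the barrier at B3LYP-D3(BJ)/def2-SVP within 0.7 kcal/mol of its barrier at B3LYP/def2-SVP plus the class's median: it held in eight of ten or more of these steps. This step itself: 44.0 kcal/mol at B3LYP/def2-SVP against 42.7 kcal/mol at B3LYP-D3(BJ)/def2-SVP, 1.3 kcal/mol apart; with the median added 43.5 kcal/mol, 0.8 kcal/mol apart: outside the allowance. This step belongs to the 388 steps counted.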